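`Cl[C:2]#[N+:4][O-:9].c1coc([C:7]#[N:1])n1>>Cl[c:2]1[n:4][o:9][c:7](-c2ncco2)[n:1]1`

`[CH:2]#[N+:4][O-:9].c1coc([C:7]#[N:1])n1>>c1coc(-[c:7]2[o:9][n:4][cH:2][n:1]2)n1`

As drawn, from left to right, either reaction is a 1,3-dipolar cycloaddition of a nitrile oxide to a cyano group.

Both members share one partner: an oxazole ring that carries a cyano group, C7 triple-bonded to N1, on the ring carbon between its nitrogen and oxygen. The other partner in both is a nitrile oxide, the chain C2, N4, O9, with a triple bond C2-N4, a positive formal charge on N4 and a negative formal charge on O9. Two bonds form in either reaction: C2-N1, from the carbon end of the nitrile oxide to the cyano nitrogen, and O9-C7, from its oxygen to the cyano carbon. As drawn, no bond breaks: C2-N4, N4-O9 and N1-C7 remain as bonds of the new ring. That ring is an oxadiazole of five atoms, O9, N4, C2, N1 and C7, and the oxazole ring stays bonded to C7 as a substituent. The one group that is changed stands on C2, a reacting atom that gains the new bond C2-N1: a chlorine atom in the chloro member, a hydrogen atom in the hydrogen member. Each product keeps that group on C2.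

No structure is optimised anew for either level: the geometries are those of B3LYP-D3(BJ)/def2-SVP; the barriers are told in electronic energy, in the gas phase; two barriers that lie 1.0 kcal/mol or less apart count as too close to call; for either member a barrier is the height above the separated molecules. At B3LYP-D3(BJ)/def2-SVP one finds a barrier of 7.5 kcal/mol for the chloro member and of 12.6 kcal/mol for the hydrogen member; between the two lies a gap of 5.1 kcal/mol, the chloro member being the lower. For the chloro member the barrier at B3LYP-D3(BJ)/def2-TZVP is 9.4 kcal/mol, for the hydrogen member it is 14.4 kcal/mol: the chloro member has the lower one, by 5.0 kcal/mol. The change from B3LYP-D3(BJ)/def2-SVP to B3LYP-D3(BJ)/def2-TZVP moves the chloro member's barrier by +1.9 kcal/mol and the hydrogen member's by +1.8 kcal/mol; the gap, the hydrogen member's barrier less the chloro member's, goes from +5.1 kcal/mol to +5.0 kcal/mol: a move of 0.1 kcal/mol. Taking the counted pairs of the class together, 60 pairs of 45 reactions, a gap moves by 0.3 kcal/mol in the median where a barrier moves by 2.6 kcal/mol (sizes alone), and by 0.6 kcal/mol or less in eight pairs of ten; among the 44 pairs with a called gap at B3LYP-D3(BJ)/def2-SVP the order is the same at B3LYP-D3(BJ)/def2-TZVP for 41, the other way round for none and too close to call for 3; the count holds this pair too. Turning to a further pair of the class, the gap at B3LYP-D3(BJ)/def2-SVP stands for the gap at B3LYP-D3(BJ)/def2-TZVP, give or take 0.6 kcal/mol in eight cases of ten; against a gap's 0.3 kcal/mol, a barrier's own median move is 2.6 kcal/mol: twice as much or more; what is counted is how the change of level carries through a pair, not the error of either level. With 0.1 kcal/mol, the move of this pair's gap lies within the 0.6 kcal/mol that eight of ten keep; the chloro member has the lower barrier at B3LYP-D3(BJ)/def2-SVP and at B3LYP-D3(BJ)/def2-TZVP alike: the order holds.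

How often such an estimate holds was counted on some computed cases of the class; for further cases it may hold less often.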